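`CC(C)(C)[C@H:3]1[CH:5]=[CH:1][CH2:6][C:8](=O)[O:2]1>>CC(C)(C)/[CH:3]=[CH:5]/[CH:1]=[CH2:6].O=[C:8]=[O:2]`

`N#Cc1ccc([C@@H:3]2[CH:5]=[CH:1][CH2:6][C:8](=O)[O:2]2)cc1>>N#Cc1ccc(/[CH:3]=[CH:5]/[CH:1]=[CH2:6])cc1.O=[C:8]=[O:2]`

As drawn, from left to right, either reaction is a retro-hetero-Diels-Alder loss of carbon dioxide from a 3,6-dihydro-2-pyranone to a diene.

What stays the same in the tert-butyl member and the 4-cyanophenyl member is the six-membered ring and its reacting atoms. The ring runs from O2 through C3, C5, C1, C6 and C8 and back to O2. O2 is the ring oxygen, C8 is the carbonyl carbon and carries the oxygen outside the ring, C6 is a methylene, C5 and C1 are joined by the ring double bond, and C3 is a saturated carbon bearing one hydrogen and the varied group. In either member two bonds break, C6-C8 and C3-O2, and no bond forms between atoms that were unbonded in the reactant. C6-C1 and C5-C3 each rise to a double bond, C1-C5 drops to a single bond, and O2-C8 rises to a double bond.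

The one group that is changed stands on C3, an atom at which a bond breaks. In the tert-butyl member it is a quaternary carbon joined to three methyl groups. In the 4-cyanophenyl member it is a benzene ring attached to C3 through one ring carbon, with the cyano group at the para position.

Each reaction gives two products. C8 and O2 leave with the carbonyl oxygen as carbon dioxide. C3, C5, C1 and C6 make up the diene, with C6 as its methylene end and the varied group on C3 at the other end.

All barriers here are electronic energies in the gas phase; the energies at both levels rest on the geometries optimised at B3LYP-D3(BJ)/def2-SVP; at 1.0 kcal/mol or less a gap counts as too close to call; the zero of both barriers is the reactant at its lowest located minimum.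

The barriers at B3LYP/def2-SVP are 36.1 kcal/mol for the tert-butyl member and 32.3 kcal/mol for the 4-cyanophenyl member: the 4-cyanophenyl member has the lower barrier, by 3.8 kcal/mol.

The tert-butyl member comes to a barrier of 36.7 kcal/mol at B3LYP-D3(BJ)/def2-SVP, the 4-cyanophenyl member to one of 32.2 kcal/mol: the two lie 4.5 kcal/mol apart, and the 4-cyanophenyl member has the lower barrier.

The tert-butyl member's barrier moves by +0.6 kcal/mol from B3LYP/def2-SVP to B3LYP-D3(BJ)/def2-SVP, the 4-cyanophenyl member's by -0.1 kcal/mol; the gap, the 4-cyanophenyl member's barrier less the tert-butyl member's, goes from -3.8 kcal/mol to -4.5 kcal/mol: a move of 0.7 kcal/mol.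

Taking the counted pairs of the class together, 387 pairs of 306 reactions, the same change of level moves a barrier by 0.9 kcal/mol in the median and a pair's gap by 0.4 kcal/mol, sizes without sign; eight of ten gaps move by 1.0 kcal/mol or less; where the gap is called at B3LYP/def2-SVP, in 253 pairs, the order holds at B3LYP-D3(BJ)/def2-SVP in 236, turns in none and is too close to call in 17; this pair is one of those counted.

Should a further pair of this class come up, carry the gap over from B3LYP/def2-SVP to B3LYP-D3(BJ)/def2-SVP unchanged and allow 1.0 kcal/mol, which covers eight cases of ten; a single barrier is another matter: its median move, 0.9 kcal/mol, is at least twice the gap's, 0.4 kcal/mol; how true either level is lies outside these numbers.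

This pair's own move of the gap, 0.7 kcal/mol, lies within the 1.0 kcal/mol that covers eight cases of ten; the pair's order holds: the 4-cyanophenyl member has the lower barrier at B3LYP/def2-SVP and at B3LYP-D3(BJ)/def2-SVP.

How often such an estimate holds was counted on some computed cases of the class; for further cases it may hold less often.

With the geometries unchanged, a better level, ωB97M-V/def2-TZVP, gives barriers of 42.7 kcal/mol for the tert-butyl member and 39.5 kcal/mol for the 4-cyanophenyl member.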